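Notes to self, starting from the drawing: `CC[C:6](=[O:4])/[CH:5]=[C:3](/C)[O:9][C:1](=O)c1cccnc1>>CC/[C:6]([O:4][C:1](=O)c1cccnc1)=[CH:5]/[C:3](C)=[O:9]`. On the left, C6 is a ketone carbon: it carries an ethyl group and C5, and it is doubly bonded to O4. C5 has one hydrogen and is doubly bonded to C3. C3 carries a methyl group and O9. O9 is the ester oxygen that links this chain to C1, and C1 carries a second oxygen, doubly bonded, and a pyridine ring. That ring has six atoms, one of them nitrogen, and it is attached to C1 through the ring carbon separated from the nitrogen by one further ring carbon. As drawn, C6 and O9 stand on the same side of the double bond between C5 and C3.

The step drawn here, read from left to right, is a 1,5-shift of an acyl group between the two oxygens of an enol ester of a 1,3-dicarbonyl compound.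

C1 is the atom that changes partner: O4-C1 forms and O9-C1 breaks. These are the two bonds that appear or vanish. The doubly bonded oxygen and the pyridine ring stay on C1 throughout. The other four changes lie along the chain from O4 to O9. O4-C6 drops to a single bond. C6-C5 rises to a double bond. C5-C3 drops to a single bond. C3-O9 rises to a double bond. New in the product: O4 is now the ester oxygen, and C6, with its ethyl group, is now the enol carbon, while C3, with its methyl group, is now a ketone carbon bearing O9. The new double bond is drawn with O4 and C3 on the same side.

B3LYP-D3(BJ)/def2-SVP for energies, geometries and harmonic frequencies alike, an ideal gas at 298.15 K and 1 atm; in this class one molecule passes through the saddle point, and barriers count from the reactant at its lowest located minimum. From electronic to Gibbs free energy a barrier adds three changes: zero-point energy, thermal enthalpy, and entropy times minus the temperature. A correction of +0.1 kcal/mol leads from 15.1 kcal/mol in electronic energy to 15.2 kcal/mol in free energy. By itself the entropy term is +1.1 kcal/mol: on one molecule's way to the saddle point, translation and nearly all rotation stay as they were. 213 reactions counted for the class: a median correction of +0.7 kcal/mol, four in five between -0.2 kcal/mol and +1.6 kcal/mol; here it lies inside that range. A margin of 0.9 kcal/mol around the electronic barrier plus 0.7 kcal/mol took in at least four in five of these reactions: keep it for a further reaction. This reaction's own sum, 15.8 kcal/mol, misses the computed 15.2 kcal/mol by 0.6 kcal/mol: inside the margin.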